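`C/[C:2](C1OCCO1)=[S+:7]\[O-:3].FC(F)(F)[C:9]#[CH:8]>>C[C@@:2]1(C2OCCO2)[S:7][O:3][CH:8]=[C:9]1C(F)(F)F`

`CC(C)/[C:2](C)=[S+:7]/[O-:3].FC(F)(F)[C:9]#[CH:8]>>CC(C)[C@:2]1(C)[S:7][O:3][CH:8]=[C:9]1C(F)(F)F`

One class holds both reactions shown: taken from left to right as drawn, either one is a 1,3-dipolar cycloaddition of a sulfine (a thiocarbonyl oxide) to an alkyne.

Both the 1,3-dioxolan-2-yl member and the isopropyl member start from the same alkyne, with a trifluoromethyl group on C9 and a hydrogen on C8, and from a sulfine with a methyl group on C2. In that sulfine, C2 is double-bonded to S7, S7 bears the formal plus charge, and the oxygen O3 bears the formal minus charge. So the left-hand side is two separate molecules. The right-hand side is one molecule, built on a five-membered ring running C2, S7, O3, C8, C9 and back to C2. The formal charges on S7 and O3 are gone there. Two bonds are new: C2-C9 forms, joining the sulfine carbon to the alkyne carbon with the trifluoromethyl group, and O3-C8 forms, joining the sulfine oxygen to the alkyne carbon with the hydrogen. C2-S7 drops from a double to a single bond, and C9-C8 drops from a triple to a double bond.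

One group is changed between the two reactions. In the 1,3-dioxolan-2-yl member, C2 carries a five-membered ring with two oxygens, attached through the ring carbon between those oxygens. In the isopropyl member, C2 carries a branched group, attached through a carbon with two methyl groups. On the left-hand side, the group stands directly on C2, an atom whose bonds change, at the carbon end of the double bond to S7. On the right-hand side, it stands on that same atom, now a ring atom bonded to both S7 and C9.

Neither the kind of energy nor the medium changes: each number is an electronic reaction energy in the gas phase; for both members the reaction energy is taken between the separate, relaxed molecules of the two sides, right-hand side less left-hand side; a difference of 1.0 kcal/mol or less is too close to call; above that, the lower reaction energy is the more negative or less positive one; reactants and products keep the structures optimised at B3LYP-D3(BJ)/def2-SVP, at whichever level their energy is computed.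

The 1,3-dioxolan-2-yl member has a reaction energy of -73.1 kcal/mol at B3LYP-D3(BJ)/def2-SVP, the isopropyl member one of -69.1 kcal/mol: the 1,3-dioxolan-2-yl member is lower in reaction energy by 4.0 kcal/mol.

At B3LYP-D3(BJ)/def2-TZVP, -52.2 kcal/mol is computed as the reaction energy of the 1,3-dioxolan-2-yl member, -48.1 kcal/mol as that of the isopropyl member, so that the 1,3-dioxolan-2-yl member lies 4.1 kcal/mol lower.

The difference, the isopropyl member's reaction energy less the 1,3-dioxolan-2-yl member's, is what a formal exchange would cost or give: the isopropyl member's reaction forwards together with the 1,3-dioxolan-2-yl member's backwards.

Between B3LYP-D3(BJ)/def2-SVP and B3LYP-D3(BJ)/def2-TZVP the shifts in reaction energy are +20.9 kcal/mol for the 1,3-dioxolan-2-yl member, +21.0 kcal/mol for the isopropyl member; the difference between the two changes by 0.1 kcal/mol, from +4.0 kcal/mol to +4.1 kcal/mol.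

For 566 pairs from 461 reactions of the class, by size, reaction energies shift by 18.9 kcal/mol in the median and differences change by 0.6 kcal/mol; eight in ten differences change by no more than 1.3 kcal/mol; a lower member can be named at B3LYP-D3(BJ)/def2-SVP in 435 pairs: at B3LYP-D3(BJ)/def2-TZVP the same member is lower in 389, the other in none, and the call is too close in 46; this pair was itself counted.

Looking ahead to the next pair of this class, carry the difference at B3LYP-D3(BJ)/def2-SVP over unchanged; eight times out of ten the difference at B3LYP-D3(BJ)/def2-TZVP lies within 1.3 kcal/mol of that; the ranking is kept in 389 of 435 ranked pairs; the 0.6 kcal/mol of a difference compares with 18.9 kcal/mol for a reaction energy on its own: at least double; the counts compare one setting with the other and give no verdict on either level.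

In this pair the difference changes by 0.1 kcal/mol, within the rule's 1.3 kcal/mol; at B3LYP-D3(BJ)/def2-SVP as at B3LYP-D3(BJ)/def2-TZVP, the lower reaction energy belongs to the 1,3-dioxolan-2-yl member.

How often such an estimate holds was counted on some computed cases of the class; for further cases it may hold less often.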